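Let us begin with what we can read off the board. We have `C1CC1[C:4]#[N+:1][O-:3]` and `C[C:9]#[C:2]Br`. In the cyclopropyl partner, C4 carries the cyclopropyl group and is triple-bonded to N1, and N1 is bonded to O3. N1 bears the formal positive charge and O3 the formal negative charge. The other molecule is a short alkyne: C9 carries a methyl group, C2 carries the bromine, and a triple bond joins C9 and C2. Two ends, C4 and O3, have to meet two ends, C9 and C2, and there are two ways to pair them.

One pairing is `C1CC1[C:4]#[N+:1][O-:3].C[C:9]#[C:2]Br>>C[c:9]1[c:4](C2CC2)[n:1][o:3][c:2]1Br`. Here C4-C9 forms and O3-C2 forms. The bromine ends up on the ring carbon beside O3, and the methyl group on the ring carbon beside the cyclopropyl-bearing carbon. We call this the bromo-bearing carbon at oxygen path. The other pairing is `C1CC1[C:4]#[N+:1][O-:3].C[C:9]#[C:2]Br>>C[c:9]1[o:3][n:1][c:4](C2CC2)[c:2]1Br`. Here C4-C2 forms and O3-C9 forms. The methyl group now stands on the ring carbon beside O3, and the bromine on the ring carbon beside C4. This is the bromo-bearing carbon at carbon path. Each pairing closes a ring of five atoms, with two bonds forming and none breaking as drawn.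

What would one expect from the structures alone? The forecaster reasoned that the lone pairs of the bromine would slightly outdo the methyl group and leave C9 as the carbon that prefers C4. It reasoned that inductive withdrawal by the bromine would make C2 the better partner for a nucleophilic O3. It judged that a small methyl group would leave more room than the bromine at the cyclopropyl-bearing C4. The forecaster thought that the methyl group would erode some of this preference. The forecaster expected that the bromo-bearing carbon at oxygen path would have the lower barrier by a real margin.

The level is ωB97M-V/def2-TZVP//B3LYP-D3(BJ)/def2-SVP in the gas phase, the energies are given in electronic energy and a barrier is counted from the separated molecules, unless something else is named. The blind forecast that the bromo-bearing carbon at oxygen path would have the lower barrier does not hold: the barrier in electronic energy above the separated molecules at ωB97M-V/def2-TZVP//B3LYP-D3(BJ)/def2-SVP in the gas phase on the bromo-bearing carbon at oxygen path, 17.2 kcal/mol, is higher than that on the bromo-bearing carbon at carbon path, 14.3 kcal/mol. On the size of the gap, the blind forecast of 1.5 kcal/mol for the gap by which the bromo-bearing carbon at oxygen path would lie below the other, both barriers taken in electronic energy above the separated molecules at ωB97M-V/def2-TZVP//B3LYP-D3(BJ)/def2-SVP in the gas phase, came out 4.4 kcal/mol too large.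

Now we follow each path to its saddle point. At both, the reacting atoms form a ring of five atoms. By bond order is meant the Wiberg bond order in the IAO basis, at B3LYP-D3(BJ)/def2-SVP.

We take the bromo-bearing carbon at oxygen path now. The optimised saddle point on this path has 2.28 Å for C4-C9 and 2.33 Å for O3-C2 at the transition state of the bromo-bearing carbon at oxygen path. C4-C9 has covered 20% of the way to its product bond order, and O3-C2 has covered 16% of the way to its product bond order. At the transition state of the bromo-bearing carbon at oxygen path, C4-C9 and O3-C2 are about equally far along.

Now the bromo-bearing carbon at carbon path. Its optimised saddle point has 2.27 Å for C4-C2 and 2.35 Å for O3-C9 at the transition state of the bromo-bearing carbon at carbon path. C4-C2 has covered 20% of the way to its product bond order, and O3-C9 has covered 16% of the way to its product bond order. At the transition state of the bromo-bearing carbon at carbon path, C4-C2 and O3-C9 are about equally far along.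

Where do these two saddle points sit along the way? The transition state is early in both paths.

On the fork itself, the bromo-bearing carbon at carbon path is favoured over the bromo-bearing carbon at oxygen path, of the paths computed. The barrier in electronic energy above the separated molecules at ωB97M-V/def2-TZVP//B3LYP-D3(BJ)/def2-SVP in the gas phase of the bromo-bearing carbon at oxygen path lies 2.9 kcal/mol above that of the bromo-bearing carbon at carbon path.

Next we look at the two products, `Cc1c(C2CC2)noc1Br` and `Cc1onc(C2CC2)c1Br`. The reaction energy in electronic energy between the separate, relaxed molecules of the two sides at ωB97M-V/def2-TZVP//B3LYP-D3(BJ)/def2-SVP in the gas phase on the bromo-bearing carbon at oxygen path, -85.8 kcal/mol, is higher than that on the bromo-bearing carbon at carbon path, -89.1 kcal/mol.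

We finish with the level of the geometries: the barrier in electronic energy above the separated molecules at B3LYP-D3(BJ)/def2-SVP in the gas phase on the bromo-bearing carbon at carbon path, 10.4 kcal/mol, is lower than that on the bromo-bearing carbon at oxygen path, 13.5 kcal/mol.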